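Which bonds change in the step `C=[C:6](C)[CH:2](C)[CH:5](C)[CH:1]=O>>C/[CH:5]=[CH:2]/C.C=[C:6](C)[CH:1]=O`, and what margin belongs on the barrier of a further step of its class? The ring of four reacting atoms at the saddle point, C1, C5, C2 and C6, holds every bond that changes. The steps of one class all share one pattern of changing bonds between the same elements; in this step a carbon-carbon bond forms, two carbon-carbon bonds break and a carbon-carbon single bond becomes a double bond; the members are steps that start from one molecule, taken from two public data sets and computed anew. The class takes in which changing bonds share an atom and leaves out all else in a structure; in size the members go up to 10 non-hydrogen atoms.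

The reactant `C=[C:6](C)[CH:2](C)[CH:5](C)[CH:1]=O` is an open-chain aldehyde with a carbon-carbon double bond at its other end. C1 is the aldehyde carbon, with its oxygen, one hydrogen and a single bond to C5. C5 carries a methyl group and one hydrogen and is joined to C2, which carries a methyl group and one hydrogen as well. C2 is joined to C6, and C6 carries a methyl group and the double bond to a methylene end. C6-C1 forms, joining the alkene carbon C6 to the aldehyde carbon. C2-C6 breaks and C5-C1 breaks, and C2-C5 rises to a double bond. One product, `C/[CH:5]=[CH:2]/C`, is a butene drawn trans: its new double bond is C2-C5, and C2 and C5 each now bear one methyl group and one hydrogen. The other, `C=[C:6](C)[CH:1]=O`, is an unsaturated aldehyde: its new bond is C6-C1, and C6 now bears the aldehyde group in place of C2.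

Both barriers count from the minimum at the reactant end of the path, at B3LYP-D3(BJ)/def2-SVP, with geometries and harmonic frequencies of that level, as an ideal gas at 298.15 K and 1 atm; in this class one molecule passes through the saddle point. A free energy of activation holds more than the electronic barrier: the changes in zero-point energy and thermal enthalpy, and the entropy change times minus the temperature. This step's barrier is 77.8 kcal/mol in electronic energy and 75.5 kcal/mol in free energy: a correction of -2.3 kcal/mol. The class is counted over 406 steps: their median correction is -2.1 kcal/mol, and four in five of them fall between -3.5 kcal/mol and -1.0 kcal/mol; the step told here lies inside that range. A margin of 1.4 kcal/mol around the electronic barrier less 2.1 kcal/mol took in at least four in five of these steps: keep it for a further step. Checked on this step itself: 75.7 kcal/mol from the rule, 75.5 kcal/mol from the calculation, a distance of 0.2 kcal/mol, inside the margin.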